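Let us start with the left side of the board. In `Fc1ccccc1/[CH:9]=[S+:5]/[O-:3]` an ortho-fluorophenyl ring sits on C9, C9 is bonded to S5, and S5 bears O3; the formal charges are plus on S5 and minus on O3. Its partner `CS[CH:6]=[CH2:4]` has a methylthio group on C6 and a bare methylene end at C4. The right side is `CS[C@H:6]1[O:3][S:5][C@@H:9](c2ccccc2F)[CH2:4]1`. Two bonds form, C9-C4 and O3-C6, and they close a ring of five atoms: O3, S5, C9, C4 and C6. C9-S5 drops to a single bond, and C4-C6 drops to a single bond.

The step drawn here, read from left to right, is a 1,3-dipolar cycloaddition of a sulfine (a thiocarbonyl oxide) to an alkene.

What might we read from the structures alone? The forecaster reasoned that the methylthio group pushes electron density onto C4. It reasoned that C4 would pair with the electrophilic C9, and that O3 would close onto the more positive C6. The forecaster expected this charge matching to lower the barrier against a plain alkene. It judged the sulfine a fairly weak dipole and expected that to weigh on the barrier. The forecaster reasoned that two sigma bonds replacing two pi bonds should be strongly downhill. It argued that the weak sulfur-oxygen single bond of the product would give some of this back, and that the sulfine would lose the stabilisation of its dipolar unit. It concluded that the step would be clearly but not hugely exothermic.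

Now we go to the calculation, and for all that comes, the level is ωB97M-V/def2-TZVP//B3LYP-D3(BJ)/def2-SVP in the gas phase and the energies are given in electronic energy, unless something else is named; a barrier is counted from the separated molecules. The saddle point goes on the board with a barrier in electronic energy above the separated molecules at ωB97M-V/def2-TZVP//B3LYP-D3(BJ)/def2-SVP in the gas phase that comes to 9.7 kcal/mol. The blind forecast of 19.0 kcal/mol for the barrier in electronic energy above the separated molecules at ωB97M-V/def2-TZVP//B3LYP-D3(BJ)/def2-SVP in the gas phase lies 9.3 kcal/mol over the calculated value.

We can now walk through the kinds of energy. Zero-point energy is the vibrational energy that a molecule keeps even at absolute zero. With that term we write a barrier in electronic energy with zero-point energy above the separated molecules at ωB97M-V/def2-TZVP//B3LYP-D3(BJ)/def2-SVP in the gas phase that comes to 11.5 kcal/mol. Next to it we put a barrier in enthalpy above the separated molecules at ωB97M-V/def2-TZVP//B3LYP-D3(BJ)/def2-SVP in the gas phase that comes to 10.7 kcal/mol. The free energy brings a barrier in free energy (harmonic, 1 atm) above the separated molecules at ωB97M-V/def2-TZVP//B3LYP-D3(BJ)/def2-SVP in the gas phase that comes to 24.8 kcal/mol. Treating the low modes after Grimme, we reach a barrier in free energy (low modes after Grimme, 1 atm) above the separated molecules at ωB97M-V/def2-TZVP//B3LYP-D3(BJ)/def2-SVP in the gas phase that comes to 25.6 kcal/mol. The other standard state gives a barrier in free energy (harmonic, 1 M) above the separated molecules at ωB97M-V/def2-TZVP//B3LYP-D3(BJ)/def2-SVP in the gas phase that comes to 22.9 kcal/mol. With the low modes after Grimme, that standard state gives a barrier in free energy (low modes after Grimme, 1 M) above the separated molecules at ωB97M-V/def2-TZVP//B3LYP-D3(BJ)/def2-SVP in the gas phase that comes to 23.7 kcal/mol.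

So where do we start the count? The complex of the two partners offers a second zero. From there we find a barrier in electronic energy above the complex of the two partners at ωB97M-V/def2-TZVP//B3LYP-D3(BJ)/def2-SVP in the gas phase that comes to 16.4 kcal/mol. The same zero carries a barrier in free energy (low modes after Grimme, 1 atm) above the complex of the two partners at ωB97M-V/def2-TZVP//B3LYP-D3(BJ)/def2-SVP in the gas phase that comes to 18.5 kcal/mol. Counted from the complex of the two partners the barrier in electronic energy at B3LYP-D3(BJ)/def2-SVP in the gas phase is 11.6 kcal/mol higher than counted from the separated molecules. The depth of the complex is no sharp number here: in a double-zeta basis close partners borrow each other's basis functions, and that lowers both the complex and the transition state by a few kcal/mol against the separated molecules.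

Where does the step lead? The path ends with a reaction energy of -29.7 kcal/mol in electronic energy between the minima at the two ends of the path at ωB97M-V/def2-TZVP//B3LYP-D3(BJ)/def2-SVP in the gas phase. We also note a reaction energy of -32.0 kcal/mol in electronic energy between the minima at the two ends of the path at B3LYP-D3(BJ)/def2-SVP in the gas phase. The calculation reports a reaction energy of -36.4 kcal/mol in electronic energy between the separate, relaxed molecules of the two sides at ωB97M-V/def2-TZVP//B3LYP-D3(BJ)/def2-SVP in the gas phase. The blind forecast of -25.0 kcal/mol for the reaction energy in electronic energy between the separate, relaxed molecules of the two sides at ωB97M-V/def2-TZVP//B3LYP-D3(BJ)/def2-SVP in the gas phase lies 11.4 kcal/mol over the calculated value.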